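`N#CC[C:1](CC#N)=[S+:5][O-:9].C[C:8]#[C:6]Br`

The ring in which the bonds change has five reacting atoms at the saddle point, C1, S5, O9, C8 and C6, in this step: `N#CC[C:1](CC#N)=[S+:5][O-:9].C[C:8]#[C:6]Br>>C[C:8]1=[C:6](Br)[C:1](CC#N)(CC#N)[S:5][O:9]1`. The step drawn here, read from left to right, is a 1,3-dipolar cycloaddition of a sulfine (a thiocarbonyl oxide) to an alkyne.

The sulfine `N#CC[C:1](CC#N)=[S+:5][O-:9]` has three reacting atoms in a row: C1 is drawn with a double bond to S5, and S5 with a single bond to O9. S5 carries the formal positive charge and O9 the formal negative charge. C1 bears two identical arms, each a methylene group ending in a cyano group. The alkyne `C[C:8]#[C:6]Br` brings the other two reacting atoms, C8 and C6, joined by a triple bond. C8 bears a methyl group and C6 bears a bromine atom, so the two ends of the triple bond carry different groups.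

Two bonds form. C1-C6 joins the carbon of the sulfine to the bromine-bearing end of the alkyne, and O9-C8 joins the oxygen of the sulfine to the methyl-bearing end. C1-S5 drops to a single bond, and C6-C8 drops to a double bond. S5-O9 is drawn as a single bond on both sides of the reaction. The bond to bromine, the bond to the methyl group and the two arms stay as drawn.

The product `C[C:8]1=[C:6](Br)[C:1](CC#N)(CC#N)[S:5][O:9]1` has a new ring closed through C1-C6 and O9-C8. C1 now bears its two arms, S5 and C6, all by single bonds. S5 and O9 carry no formal charge, and each has two single bonds in the ring.

Counted from the separated molecules; in this class two molecules meet at the saddle point; all at B3LYP-D3(BJ)/def2-SVP in the gas phase, the geometries and harmonic frequencies too. Added here is the change in zero-point energy, the energy that a molecule's vibrations keep even at absolute zero. The barrier goes from 10.3 kcal/mol in electronic energy to 11.0 kcal/mol with zero-point energy: by +0.7 kcal/mol. Four in five of 615 counted reactions of the class show a correction from +0.7 kcal/mol to +1.3 kcal/mol, median +1.0 kcal/mol. Among these reactions a correction of +1.0 kcal/mol brought the electronic barrier to the one with zero-point energy, within a margin of 0.3 kcal/mol, in at least four cases in five. Here: 11.3 kcal/mol by the sum, 11.0 kcal/mol by the calculation: 0.3 kcal/mol apart, inside the margin. A basis as small as def2-SVP describes oxidised sulfur poorly. This step's electronic barrier is better taken from ωB97M-V/def2-TZVP, which on the same geometries gives 20.9 kcal/mol.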